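`O=[S:1]1CCC1.C1CCC([C:5](=[O:3])[O:2][OH:8])C1`

Two bonds to make, S1-O8 and H8-O3, and two to break, O8-H8 and O8-O2, in this step: `O=[S:1]1CCC1.C1CCC([C:5](=[O:3])[O:2][OH:8])C1>>O=[S:1]1(=[O:8])CCC1.C1CCC([C:5]([OH:3])=[O:2])C1`. I read the left side. S1 is part of a four-membered ring with three carbons, and it carries one oxygen. The second molecule has a five-membered carbon ring, and C5 is bonded to that ring. C5 holds O3 by a double bond and O2 by a single bond. O2 is tied to O8, and O8 is tied to H8. Now the right side. S1 carries two oxygens, and the new one is O8. The former H8 is bonded to O3. C5-O3 drops to a single bond. O2-C5 rises to a double bond. So O8 changes partner from O2 to S1, and H8 changes partner from O8 to O3.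

As drawn, from left to right, this step is an oxidation of a sulfoxide to a sulfone by a peracid. The barrier is computed for the neutral sulfoxide and the neutral peracid in the gas phase, so it gives no rate, and this step alone does not show how a sulfoxide compares with its sulfide.

I walk the path from the reactant end. The bond orders are of Wiberg's kind, in the IAO basis. I need my ground rules for energies too: here the level is B3LYP-D3(BJ)/def2-SVP in the gas phase, energies are told in electronic energy and a barrier is measured from the complex of the two partners, save where something else is named. O8 is my atom to watch, so I look at S1-O8 and O8-O2. The point at 25% of the stretch of the path in which the bonds change has an electronic energy at B3LYP-D3(BJ)/def2-SVP in the gas phase of 12.7 kcal/mol above the complex of the two partners, with 2.22 Å for S1-O8 (bond order 0.22), 1.69 Å for H8-O3 (0.12), 1.00 Å for O8-H8 (0.73), 1.68 Å for O8-O2 (0.67).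

Now the top of the climb. Where does the transition state lie? 41% of the stretch of the path in which the bonds change lies before the transition state. The four forming and breaking bonds have made 26% of their change in bond order at the transition state, on average: by that measure (under 40% early, over 60% late) it is early; where it lies on the way, in per cent of the stretch, is another measure. How high is that transition state? The climb comes out as a 14.3 kcal/mol barrier in electronic energy above the complex of the two partners at B3LYP-D3(BJ)/def2-SVP in the gas phase. Beside it stands a 23.8 kcal/mol barrier in electronic energy above the complex of the two partners at ωB97M-V/def2-TZVP//B3LYP-D3(BJ)/def2-SVP in the gas phase. Which of the two bonds at O8 has come further there, O8-O2 or S1-O8? At the transition state, S1-O8 is less advanced than O8-O2. And O8-O2 against O8-H8 at that same place? O8-O2 is further along than O8-H8 at the transition state.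

Do the bonds change together or one after the other? Along the path O8-O2 changes before S1-O8, and along the path S1-O8 changes before H8-O3. Do H8-O3 and O8-H8 move as a pair? Along the path H8-O3 and O8-H8 change together. Where does each bond reach the midpoint of its change? O8-O2 reaches half of its change at 41% of the stretch of the path in which the bonds change, S1-O8 reaches half of its change at 61% of that stretch, and H8-O3 reaches half of its change at 84% of that stretch. The path has a single stage.

I turn to H8-O3 and O8-H8 now, with S1-O8 and O8-O2 beside them. The point at 100% of the stretch of the path in which the bonds change has an electronic energy at B3LYP-D3(BJ)/def2-SVP in the gas phase of 26.1 kcal/mol below the complex of the two partners, with 1.61 Å for S1-O8 (bond order 1.02), 1.01 Å for H8-O3 (0.69), 1.59 Å for O8-H8 (0.17), 2.32 Å for O8-O2 (0.02). The point at 100% of that stretch is not the path's end: its energy stands 34.4 kcal/mol above the minimum at the product end of the path. The step carries a -60.5 kcal/mol reaction energy in electronic energy between the minima at the two ends of the path at B3LYP-D3(BJ)/def2-SVP in the gas phase. The def2-SVP basis is too small for the bonds of oxidised sulfur. On the same geometries the more reliable ωB97M-V/def2-TZVP gives this step a reaction energy of -76.1 kcal/mol.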